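Two bonds have to form and two have to break in `C[c:1]1nc[cH:3][n:9][n:6]1.c1cncc([C:5]#[CH:8])c1>>C[c:1]1nc[cH:3][cH:8][c:5]1-c1cccnc1.[N:9]#[N:6]`: C1-C5 forms, C3-C8 forms, C1-N6 breaks and N9-C3 breaks. The step drawn here, read from left to right, is a Diels-Alder reaction of a triazine or pyridazine with an alkyne in which dinitrogen leaves in the same kinetic step. From the saddle point the path followed at this level leads down to the aromatic ring and dinitrogen and passes the bicyclic adduct's geometry without stopping at a minimum.

What stands on the left? The first molecule is a triazine, a six-membered ring of three nitrogens and three carbons. N6 and N9 are neighbours in this ring, and they lie between C1 and C3: N6 is bonded to C1, and N9 to C3. The second molecule is an alkyne, with C5 and C8 joined by a triple bond.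

What sits at the reacting atoms? C1 carries a methyl group, and a ring nitrogen stands on each side of it. C3 carries a hydrogen, and so does C8. C5 carries a pyridine ring, attached through a ring carbon that has one further carbon between it and the ring nitrogen.

What do the new bonds join? Each of them joins a carbon of the triazine to a carbon of the alkyne.

What do the lost bonds release? N6 and N9 are then out of the ring.

What stands on the right? One molecule is dinitrogen, with N9 and N6 joined by a triple bond. The other holds a new six-membered ring with one nitrogen, a pyridine, which runs from C1 through the unlabelled nitrogen and the unlabelled carbon to C3, then C8, then C5, and back to C1. C1 carries the methyl group, and C5, its neighbour, carries the second pyridine ring through a single bond.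

One set of geometries, optimised at B3LYP-D3(BJ)/def2-SVP, serves both levels; by reaction energy is meant the difference between the separate, relaxed molecules of the two sides; all energies are electronic energies in the gas phase. This step's reaction energy reads -95.1 kcal/mol at B3LYP-D3(BJ)/def2-SVP and -97.9 kcal/mol at ωB97M-V/def2-TZVP, a shift of -2.8 kcal/mol. Within the class, over 156 counted steps, shifts run from -3.2 kcal/mol to -1.1 kcal/mol in eight cases of ten, with a median of -2.1 kcal/mol; this step is among those counted and lies inside that span. On a further step of the class, take 2.1 kcal/mol off its reaction energy at B3LYP-D3(BJ)/def2-SVP to estimate the one at ωB97M-V/def2-TZVP, with a margin of 1.1 kcal/mol (how far that span reaches from its median); the margin tells how well the one level can stand in for the other in this class, not how accurate either is. Worked on this step, -95.1 kcal/mol less 2.1 kcal/mol makes -97.2 kcal/mol; at ωB97M-V/def2-TZVP the calculation gives -97.9 kcal/mol; the two values lie 0.7 kcal/mol apart, inside the margin.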